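Bonds to make and break in `C[C:4](=[CH2:6])[N-:9][N+:5]#[C:7]c1ccc([N+](=O)[O-])cc1>>C[C:4]1=[N:9][N:5]=[C:7](c2ccc([N+](=O)[O-])cc2)[CH2:6]1`: C7-C6 forms and no bond breaks outright, while C4-C6 drops to a single bond, N9-C4 rises to a double bond and C7-N5 goes from a triple to a double bond. The reactant is an open chain of five heavy atoms, running C6, C4, N9, N5, C7, with a side group on C4 and another on C7. Formal charges sit in the middle of that chain: minus on N9, plus on N5. The two nitrogens are joined to each other, and neither carries a group of its own. C4 is the branching carbon, holding a methyl group along with C6 and N9. C6 is a methylene end with two hydrogens and nothing else on it. C7 is the other end of the chain, and it carries a phenyl ring with a nitro group para to C7. The two carbons that have to meet are the two chain ends, C6 and C7.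

The product is a ring of five atoms, two of them nitrogen. In it the formal charges on N9 and N5 are gone, and C6 is a methylene between C4 and C7.

We have computed 32 reactions of this reaction's class ourselves and counted them into a card (a summary in numbers, counted over reactions of one class); as drawn, each of them is a 1,5-electrocyclisation of an N-vinyl nitrile imine; these reactions all start from a nitrile imine with a prop-1-en-2-yl group on the end nitrogen and a carbon group on the nitrile carbon or an N-vinyl nitrile imine with a group on the nitrile carbon and none on the vinyl group. Measured from the minimum at the reactant end of the path, every barrier here is an electronic energy at ωB97M-V/def2-TZVP//B3LYP-D3(BJ)/def2-SVP in the gas phase. Eight of ten barriers of the card lie between 13.0 kcal/mol and 14.7 kcal/mol; the median is 13.7 kcal/mol. The card checks itself: one member is left out and estimated by the median of the rest, and so each in turn; the mean miss is 0.6 kcal/mol, and for 97% of the members the estimate comes within two kcal/mol. For this reaction the estimate, the median of the other members, is 13.7 kcal/mol. The calculation on this reaction itself puts the barrier at 13.8 kcal/mol. Among the card's barriers this one lies inside the span that holds eight of ten. The estimate came out 0.1 kcal/mol too low, a miss smaller than the card's mean error of 0.6 kcal/mol. At the saddle point, C7-C6 spans 2.40 Å to 2.42 Å over the card's middle eight tenths, is estimated at 2.41 Å and calculated at 2.41 Å.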